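Which bonds change in the step `C[CH:7]1[CH:1](C)[C:6]1(C)[CH:5]=O>>C[CH:7]([CH:5]=O)/[C:6](C)=[CH:1]\C`, and how high is its barrier? C7-C5 forms, C6-C5 breaks, C7-C1 breaks, and C6-C1 rises to a double bond. Steps of two public data sets, computed anew, with the same pattern of forming, breaking and order-changing bonds between the same elements make up its class. The reactant is a cyclopropane bearing a formyl group. Its three-membered ring consists of the carbons C1, C6 and C7. C7 bears one methyl group and one hydrogen, and C1 likewise bears one methyl group and one hydrogen. C6 has no hydrogen: it bears a methyl group and the formyl group, whose carbon is C5. C5 bears one hydrogen and a double bond to oxygen, and C6 is its sole carbon neighbour. The four reacting atoms are therefore all carbon, and the oxygen stands beside them, with its bond to C5 drawn double on both sides of the reaction. One neutral molecule gives one neutral molecule, and the two are isomers. In this step C5 exchanges its carbon partner, C6 for C7, and the ring opens at C7-C1. The link between C6 and C7 is drawn as a single bond on both sides. The product is an open-chain unsaturated aldehyde. New in it are the C7-C5 bond, which puts the formyl group on C7 beside its methyl group and hydrogen, and the C6-C1 double bond, with a methyl group on C6 and a methyl group and a hydrogen on C1. The transition state has its reacting atoms in a ring of four atoms. Gas phase, electronic energies, barriers from the minimum at the reactant end of the path; the geometries come from B3LYP-D3(BJ)/def2-SVP. This step's barrier is 71.8 kcal/mol at M06-2X/def2-TZVP and 71.9 kcal/mol at ωB97M-V/def2-TZVP: it moves by +0.1 kcal/mol. Over 413 steps of the class, computed alike, that change has a median of +0.6 kcal/mol; its middle eight tenths run from -0.9 kcal/mol to +1.7 kcal/mol: this step lies inside that span. The barrier at M06-2X/def2-TZVP with the class's median added came within 1.5 kcal/mol of the barrier at ωB97M-V/def2-TZVP in eight of ten or more of these steps: allow for as much on a next step of the class. For this step too the sum came within the allowance: 72.4 kcal/mol, 0.5 kcal/mol from its barrier at ωB97M-V/def2-TZVP; taken as it is, the barrier at M06-2X/def2-TZVP misses that at ωB97M-V/def2-TZVP by 0.1 kcal/mol; this step is one of the 413 steps counted.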